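The diene `[CH2:5]=[CH:3]/[CH:6]=[CH:4]/SC` carries a methylthio group on C4, one end of its four-carbon chain; the other end, C5, is a plain methylene carbon. Between them stand C6 and C3, each with one hydrogen. The second molecule, `C[N:7]=[O:1]`, is a nitrogen-oxygen double bond with a methyl group on N7 and nothing on O1.

Which atoms must join? In the product `CS[C@@H:4]1[CH:6]=[CH:3][CH2:5][N:7](C)[O:1]1`, the sulfur-bearing C4 is bonded to O1 and the methylene C5 to N7. C5-N7 forms and C4-O1 forms, which closes a six-membered ring in the drawn product. C5-C3 drops to a single bond, C6-C4 drops to a single bond, and N7-O1 drops to a single bond. C3-C6 rises to a double bond. With labels the whole step is `CS/[CH:4]=[CH:6]/[CH:3]=[CH2:5].C[N:7]=[O:1]>>CS[C@@H:4]1[CH:6]=[CH:3][CH2:5][N:7](C)[O:1]1`.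

What shape does the saddle point have? The reacting atoms form a ring of six atoms there, and the approach is endo. The saddle point and the minima on both sides of it were optimised at B3LYP-D3(BJ)/def2-SVP in the gas phase; every other level is a single point on those structures.

How high is the barrier, and how does its value differ among the levels? A convention is needed before any energy: what follows is electronic energy at B3LYP-D3(BJ)/def2-SVP in the gas phase wherever nothing else is named, with each barrier counted from the separated molecules. At the geometry's own level the calculation finds a barrier of 1.5 kcal/mol in electronic energy above the separated molecules at B3LYP-D3(BJ)/def2-SVP in the gas phase.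

What do the other levels give? The list begins with a barrier of 8.3 kcal/mol in electronic energy above the separated molecules at B3LYP/def2-SVP//B3LYP-D3(BJ)/def2-SVP in the gas phase. Next comes a barrier of 8.2 kcal/mol in electronic energy above the separated molecules at B3LYP/6-31G(d)//B3LYP-D3(BJ)/def2-SVP in the gas phase. Then there is a barrier of 4.4 kcal/mol in electronic energy above the separated molecules at PBE0-D3(BJ)/def2-TZVP//B3LYP-D3(BJ)/def2-SVP in the gas phase. A further single point yields a barrier of 7.2 kcal/mol in electronic energy above the separated molecules at ωB97X-D/def2-SVP//B3LYP-D3(BJ)/def2-SVP in the gas phase. The series closes with a barrier of 10.2 kcal/mol in electronic energy above the separated molecules at M06-2X/def2-TZVP//B3LYP-D3(BJ)/def2-SVP in the gas phase.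

How does the energy of the ring product stand against the two separate molecules? The geometry's own level has a reaction energy in electronic energy between the separate, relaxed molecules of the two sides at B3LYP-D3(BJ)/def2-SVP in the gas phase that comes to -37.0 kcal/mol. Beside it stands a reaction energy in electronic energy between the separate, relaxed molecules of the two sides at B3LYP/def2-SVP//B3LYP-D3(BJ)/def2-SVP in the gas phase that comes to -29.6 kcal/mol. The other basis set brings a reaction energy in electronic energy between the separate, relaxed molecules of the two sides at B3LYP/6-31G(d)//B3LYP-D3(BJ)/def2-SVP in the gas phase that comes to -29.2 kcal/mol. After these come a reaction energy in electronic energy between the separate, relaxed molecules of the two sides at PBE0-D3(BJ)/def2-TZVP//B3LYP-D3(BJ)/def2-SVP in the gas phase that comes to -37.3 kcal/mol and a reaction energy in electronic energy between the separate, relaxed molecules of the two sides at ωB97X-D/def2-SVP//B3LYP-D3(BJ)/def2-SVP in the gas phase that comes to -41.7 kcal/mol. The remaining value is a reaction energy in electronic energy between the separate, relaxed molecules of the two sides at M06-2X/def2-TZVP//B3LYP-D3(BJ)/def2-SVP in the gas phase that comes to -36.7 kcal/mol.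

What does the dispersion term do to the barrier? At B3LYP-D3(BJ)/def2-SVP, in electronic energy, the D3(BJ) dispersion term lowers the barrier, counted from the separated molecules, by 6.7 kcal/mol.

How does each remaining level shift the barrier against the geometry's own level? In electronic energy in the gas phase, the change from B3LYP-D3(BJ)/def2-SVP to B3LYP/6-31G(d)//B3LYP-D3(BJ)/def2-SVP raises the barrier, counted from the separated molecules, by 6.6 kcal/mol. In electronic energy in the gas phase, the change from B3LYP-D3(BJ)/def2-SVP to PBE0-D3(BJ)/def2-TZVP//B3LYP-D3(BJ)/def2-SVP raises the barrier, counted from the separated molecules, by 2.9 kcal/mol. In electronic energy in the gas phase, the change from B3LYP-D3(BJ)/def2-SVP to ωB97X-D/def2-SVP//B3LYP-D3(BJ)/def2-SVP raises the barrier, counted from the separated molecules, by 5.7 kcal/mol. In electronic energy in the gas phase, the change from B3LYP-D3(BJ)/def2-SVP to M06-2X/def2-TZVP//B3LYP-D3(BJ)/def2-SVP raises the barrier, counted from the separated molecules, by 8.6 kcal/mol.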